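Which bonds change when this ring gives off dihydrogen, and what does the calculation find for the step?

Look at the groups in the drawing, `C[C:6]1=[CH:5][CH2:8][C:9](c2ncco2)=[CH:4][CH2:10]1>>C[c:6]1[cH:5][cH:8][c:9](-c2ncco2)[cH:4][cH:10]1.[H][H]`. The step drawn here, read from left to right, is a loss of dihydrogen from a cyclohexa-1,4-diene to an arene.

The reactant, `C[C:6]1=[CH:5][CH2:8][C:9](c2ncco2)=[CH:4][CH2:10]1`, has one six-membered carbon ring. Its reacting atoms are the two methylene carbons C8 and C10, with two ring atoms between them on either path round the ring. Next to C8 stands C9, which carries an oxazole ring, bonded through the oxazole carbon that lies between its nitrogen and its oxygen. Next to C10 stands C6, which carries a methyl group. The ring's two double bonds are C5-C6 and C4-C9, and C4 and C5 each carry one hydrogen.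

The product side holds two molecules. One is the arene `C[c:6]1[cH:5][cH:8][c:9](-c2ncco2)[cH:4][cH:10]1`, and the other is dihydrogen, `[H][H]`. Two bonds break: C8-H8 on one methylene carbon and C10-H10 on the other. One bond forms, H8-H10, joining hydrogens that came from different ring carbons. Each of C8 and C10 has one hydrogen left. C8-C5, C8-C9, C6-C10 and C10-C4, drawn single in the reactant, gain double-bond character in the product. C5-C6 and C4-C9 become bonds of the arene ring.

Both reaction energies are differences between the separate, relaxed molecules of the two sides, product side less reactant side; energies, geometries and harmonic frequencies alike come from B3LYP-D3(BJ)/def2-SVP, gas phase; the class is one in which one molecule becomes two; free energies are for ideal gases at 298.15 K, each species at 1 atm. The electronic reaction energy of this step, 0.5 kcal/mol, becomes -13.9 kcal/mol in free energy: the correction amounts to -14.4 kcal/mol. The entropy term alone comes to -8.7 kcal/mol: two molecules move and turn freely where one did, and what was vibration is now free motion; zero-point energy and thermal enthalpy make up the other -5.7 kcal/mol of the correction. Taking every class together, over 8,144 computed steps in which one molecule becomes two, none larger than 24 non-hydrogen atoms, the median correction is -15.1 kcal/mol, four in five from -17.1 kcal/mol to -13.3 kcal/mol; a step of an unknown class can go by this: take 15.1 kcal/mol off its electronic reaction energy, give or take 2.0 kcal/mol. The margin is too narrow for some kinds of splitting, though, which take off about 18 kcal/mol. -13.8 kcal/mol is the median correction of 117 counted steps of this one class; four in five of them lie from -15.3 kcal/mol to -13.3 kcal/mol; the step told here stands inside that range. To estimate the reaction energy in free energy of a further step of this class, take 13.8 kcal/mol off its electronic reaction energy and allow 1.5 kcal/mol, that range's farthest reach from its median; a margin here is on the correction alone, not on the reaction energy's own accuracy. On this step, by the count of molecules alone, 0.5 kcal/mol less 15.1 kcal/mol gives -14.6 kcal/mol, 0.7 kcal/mol from the computed -13.9 kcal/mol: inside the count's margin of 2.0 kcal/mol. The class's rule, worked likewise: 0.5 kcal/mol less 13.8 kcal/mol gives -13.3 kcal/mol, 0.6 kcal/mol from the computed -13.9 kcal/mol, inside the class's margin of 1.5 kcal/mol; of the two the class's rule lands nearer.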